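What becomes of the bonds of this five-membered ring when it loses carbon dioxide?

Start with the drawing, `C[c:6]1[n:9][n:7](-c2cccc(-c3ccco3)c2)[c:2](=O)[o:1]1>>C[C:6]#[N+:9][N-:7]c1cccc(-c2ccco2)c1.O=[C:2]=[O:1]`, and with the groups on the reacting atoms. C6 carries a methyl group. N7 carries an aryl group: a benzene ring with a furan ring at the position meta to N7, joined through the furan carbon next to the furan oxygen. C2 carries an exocyclic oxygen as a carbonyl group, and O1 and N9 carry no substituent.

As drawn, from left to right, this step is a loss of carbon dioxide from a 1,3,4-oxadiazol-2(3H)-one to a nitrile imine.

The reactant is one neutral molecule with no formal charges. Its ring runs O1, C2, N7, N9, C6 and back to O1, so C2 stands between the two heteroatoms O1 and N7, and C6 stands between O1 and N9. The product side holds two molecules. The first is the nitrile imine, an open chain in which C6 is the carbon end, N9 the middle atom with a formal positive charge, and N7 the other end with a formal negative charge. The second is carbon dioxide, made up of C2, O1 and the former carbonyl oxygen. Two ring bonds break: C6-O1 and N7-C2. No bond forms between atoms that were apart in the reactant. C2-O1 rises to a double bond, and carbon dioxide has C2 doubly bonded to both of its oxygens. C6-N9 is drawn as a triple bond in the nitrile imine. O1 ends with C2 as its only neighbour.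

Both levels are run on one set of geometries, from B3LYP-D3(BJ)/def2-SVP; all energies are electronic energies in the gas phase; reaction energies are differences between the separate, relaxed molecules of the two sides. From B3LYP-D3(BJ)/def2-SVP to ωB97M-V/def2-TZVP this step's reaction energy goes from 44.8 kcal/mol to 49.2 kcal/mol; the shift is +4.4 kcal/mol. Within the class, over 111 counted steps, the median shift is +4.0 kcal/mol, with eight of ten between +3.3 kcal/mol and +4.9 kcal/mol; this step is among those counted and lies inside that span. As to a further step of the class, the estimate of the reaction energy at ωB97M-V/def2-TZVP is the value at B3LYP-D3(BJ)/def2-SVP plus 4.0 kcal/mol; 0.9 kcal/mol is the margin, that span's farthest reach from its median; it is the shift's spread that the margin measures: how near either level comes to the true value is another matter. For this step the rule yields 44.8 kcal/mol plus 4.0 kcal/mol, that is 48.8 kcal/mol, against 49.2 kcal/mol at ωB97M-V/def2-TZVP; the difference, 0.4 kcal/mol, is inside the margin.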